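In `C[C@@:4]1(c2ccncc2)[CH:1]=[CH:9][C:5]1=O>>C/[C:4](c1ccncc1)=[CH:1]/[CH:9]=[C:5]=O`, C4 is the quaternary ring carbon: it carries a methyl group and a pyridine ring joined through the carbon para to the ring nitrogen, and within the four-membered ring it is bonded to C1 and to the carbonyl carbon C5. C1 and C9 each bear one hydrogen and share the ring double bond, and C9 is bonded to C5. As drawn, from left to right, this step is an electrocyclic ring opening of a cyclobutenone to a vinylketene. The bond that breaks is C5-C4, between the carbonyl carbon and the quaternary carbon, and no new sigma bond forms as drawn. C1-C4 rises to a double bond, C9-C1 drops to a single bond, and C5-C9 rises to a double bond. In `C/[C:4](=[CH:1]/[CH:9]=[C:5]=O)c1ccncc1`, C5 bears just C9 and the oxygen, as the central carbon of the ketene, and C4, a stereocentre in the ring, is an alkene carbon with its methyl group drawn trans to C9 across C1-C4. Geometries from B3LYP-D3(BJ)/def2-SVP; on them electronic energies in the gas phase, barriers from the minimum at the reactant end of the path. The barrier of this step: 23.4 kcal/mol at B3LYP-D3(BJ)/def2-SVP; 21.8 kcal/mol at B3LYP-D3(BJ)/def2-TZVP; the move, -1.6 kcal/mol. That move has a median of -1.4 kcal/mol in its class (96 steps computed alike) and runs from -1.9 kcal/mol to -1.1 kcal/mol in eight of ten: this step lies inside that span. The barrier at B3LYP-D3(BJ)/def2-TZVP of a next step computed alike is estimated by its barrier at B3LYP-D3(BJ)/def2-SVP with the class's median added, give or take 0.5 kcal/mol: in the class itself that held for eight of ten or more of the steps. This step's own two misses: 1.6 kcal/mol with nothing added, 0.2 kcal/mol with the median added (22.0 kcal/mol against 21.8 kcal/mol); the second is within the allowance. The 96 steps counted do not include this step.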